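`C[C@H]1[C@@H](O)[CH2:6][C@H:9]1[OH:8]`

Bonds to make and break, C6-H8, O8-H8 and C6-C9, all sit in this reaction as drawn: `C[C@H]1[C@@H](O)[CH2:6][C@H:9]1[OH:8]>>C[C@@H]([C@@H](O)[CH3:6])[CH:9]=[O:8]`. Steps of two public data sets, computed anew, with the same pattern of forming, breaking and order-changing bonds between the same elements make up its class. Reactant first, for my own later reference. It is a neutral cyclobutane with four carbons in the ring, two hydroxyl groups and one methyl group on it, and three stereocentres as drawn. Walking round the ring from C9: C9, then C6, then the carbon with the other hydroxyl group, then the carbon with the methyl group, and back to C9. The two hydroxyl-bearing ring carbons share no bond with each other: C6 links them on one side and the methyl-bearing carbon on the other. C6 is a methylene carbon with two hydrogens of its own. C9 bears one hydrogen, O8, C6 and the methyl-bearing ring carbon. O8 is a hydroxyl oxygen, bonded to C9 and H8.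

Now the changes, all in the same step. O8-H8 breaks and C6-H8 forms, which places H8 on C6. C6-C9 breaks, and that opens the cyclobutane. C9-O8 rises to a double bond. At the saddle point, C6, C9, O8 and H8 form a ring of four atoms. The other hydroxyl group and the methyl group carry none of the bonds that change. New in the product: an open chain with an aldehyde at one end, C9 bearing its hydrogen and the double bond to O8, and a methyl group at the other end, which is C6 with the former H8 on it.

The geometries come from B3LYP-D3(BJ)/def2-SVP; the barriers, electronic energies in the gas phase, count from the minimum at the reactant end of the path. At B3LYP/def2-SVP this step's barrier is 75.1 kcal/mol, at B3LYP-D3(BJ)/def2-SVP 74.9 kcal/mol: a move by -0.2 kcal/mol. Over 194 steps of the class, computed alike, that change has a median of 0.0 kcal/mol; its middle eight tenths run from -0.4 kcal/mol to +0.4 kcal/mol: this step lies inside that span. Between B3LYP/def2-SVP and B3LYP-D3(BJ)/def2-SVP the class's median move is small, 0.0 kcal/mol: on a next step of this class computed alike it is the allowance that counts: 0.4 kcal/mol around the barrier at B3LYP/def2-SVP with the median added, as in eight of ten or more of these steps. On this step itself 75.1 kcal/mol with the median added gives 75.1 kcal/mol, 0.2 kcal/mol from the 74.9 kcal/mol at B3LYP-D3(BJ)/def2-SVP: within that allowance; without the median added the miss is 0.2 kcal/mol; this step is one of the 194 steps counted.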